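`C[C:3]1=[C:8](c2cccc(F)c2)[CH2:1]C[CH2:7]1`

The five-membered ring of the reactant carries a methyl group on C3 and a meta-fluorophenyl group on C8, and these two carbons are joined by the ring's double bond. Neither substituent stands on a carbon that gives up hydrogen. C1, bonded to C8, holds H1; C7, bonded to C3, holds H7; and one further methylene carbon links C1 and C7. Written out with labels on the reacting carbons, the reaction is `C[C:3]1=[C:8](c2cccc(F)c2)[CH2:1]C[CH2:7]1>>C[C:3]1=[CH:7]C[CH:1]=[C:8]1c1cccc(F)c1.[H][H]`. As drawn, from left to right, this step is a loss of dihydrogen from a five-membered ring (a 1,4-elimination across the ring).

Reading the two sides, H1-H7 forms while H1-C1 and C7-H7 break. C1-C8 rises to a double bond, C3-C7 rises to a double bond, and C8-C3 drops to a single bond. The saddle point of this step and the minima on both sides were optimised at B3LYP-D3(BJ)/def2-SVP, and every other level named here is a single point on those geometries. The drawing leaves two questions open. How high does the saddle point stand above the reactant, and how far does that height differ from level to level? What does the step cost between the separate molecules of the two sides?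

The setting, unless another is named: electronic energy, B3LYP-D3(BJ)/def2-SVP, the gas phase, with a barrier measured from the reactant at its lowest located minimum. The first shift concerns the dispersion term. At B3LYP-D3(BJ)/def2-SVP, in electronic energy, the D3(BJ) dispersion term lowers the barrier, counted from the reactant at its lowest located minimum, by 2.2 kcal/mol. The next level is ωB97X-D/def2-SVP, applied to the same structures. Set against B3LYP-D3(BJ)/def2-SVP, ωB97X-D/def2-SVP//B3LYP-D3(BJ)/def2-SVP raises the barrier, counted from the reactant at its lowest located minimum, by 5.6 kcal/mol; both barriers are in electronic energy in the gas phase.

How high, then, is the saddle point at each of the three levels? With the saddle point and the minima on both sides kept as optimised at B3LYP-D3(BJ)/def2-SVP, the barrier in electronic energy above the reactant at its lowest located minimum in the gas phase comes to 61.0 kcal/mol at B3LYP-D3(BJ)/def2-SVP, 63.2 kcal/mol at B3LYP/def2-SVP and 66.6 kcal/mol at ωB97X-D/def2-SVP.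

The second question concerns the two ends of the step, the reactant on one side and the diene with dihydrogen on the other. At the geometry's own level, the step carries a reaction energy that comes to 33.5 kcal/mol in electronic energy between the separate, relaxed molecules of the two sides at B3LYP-D3(BJ)/def2-SVP in the gas phase. Next comes a reaction energy that comes to 31.9 kcal/mol in electronic energy between the separate, relaxed molecules of the two sides at B3LYP/def2-SVP//B3LYP-D3(BJ)/def2-SVP in the gas phase. The third level in the sequence gives a reaction energy that comes to 37.2 kcal/mol in electronic energy between the separate, relaxed molecules of the two sides at ωB97X-D/def2-SVP//B3LYP-D3(BJ)/def2-SVP in the gas phase.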